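The bonds to be made in `C[C:8](C)=[S+:1][O-:4].FC(F)(F)C[C:6]#[CH:2]>>C[C:8]1(C)[S:1][O:4][CH:2]=[C:6]1CC(F)(F)F` are C8-C6 and O4-C2. No bond breaks as drawn, yet C8-S1 drops to a single bond and C6-C2 passes from a triple to a double bond. S1 stays attached to both C8 and O4, so C8, S1, O4, C2 and C6 close a five-membered ring, with C2 and C6 joined by its double bond. The sulfur compound `CC(C)=[S+][O-]` is the same in both reactions, and the one change lies in the alkyne. C6 carries a methylene carbon, and that carbon carries the varied group: the trifluoromethyl group in `[CH:2]#[C:6]CC(F)(F)F`, the acetyl(methyl)amino group in `[CH:2]#[C:6]CN(C)C(C)=O`. The varied group sits on the atom next to C6, a carbon that gains a bond, and is attached to none of the reacting atoms. C2, the other end of the triple bond, carries a hydrogen.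

Does a group at this remove alter the height of the barrier, and in which direction? Does C8-C6, the new bond at the substituted alkyne carbon, come along differently from O4-C2 at the terminal one? Energies are given in electronic energy at ωB97M-V/def2-TZVP//B3LYP-D3(BJ)/def2-SVP in the gas phase and a barrier is counted from the separated molecules, unless something else is named. In the calculation, going from the trifluoromethyl member to the acetyl(methyl)amino member lowers the barrier in electronic energy above the separated molecules at ωB97M-V/def2-TZVP//B3LYP-D3(BJ)/def2-SVP in the gas phase by 1.2 kcal/mol, from 24.6 kcal/mol to 23.4 kcal/mol.

Next come the transition states, where the reacting atoms form a ring of five atoms in each member. Bond orders are Wiberg bond orders in the IAO basis and charges are IAO charges, at B3LYP-D3(BJ)/def2-SVP. The bond to take up is C8-C6 at the substituted carbon, with O4-C2 beside it. How far has each of the two come? At the transition state of the trifluoromethyl member, O4-C2 and C8-C6 are about equally far along, and at the transition state of the acetyl(methyl)amino member, C8-C6 and O4-C2 are about equally far along. Along the path, the transition state is early in both members. What of the lengths of these two bonds and the charges on C8, O4, C6 and C2? The two members are about the same in the C8-C6 distance, the O4-C2 distance, the charge on C8, the charge on O4, the charge on C6 and the charge on C2, all at the transition state.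

The products are `C[C:8]1(C)[S:1][O:4][CH:2]=[C:6]1CC(F)(F)F` and `CC(=O)N(C)C[C:6]1=[CH:2][O:4][S:1][C:8]1(C)C`, each with the new ring and the side chain still on C6. Where does each step end? At the end of the step, the reaction energy in electronic energy between the separate, relaxed molecules of the two sides at ωB97M-V/def2-TZVP//B3LYP-D3(BJ)/def2-SVP in the gas phase for the acetyl(methyl)amino member, -50.5 kcal/mol, is lower than that for the trifluoromethyl member, -47.6 kcal/mol. A second look at the two barriers comes from the method used for the geometries: the barrier in electronic energy above the separated molecules at B3LYP-D3(BJ)/def2-SVP in the gas phase for the acetyl(methyl)amino member, 12.1 kcal/mol, is lower than that for the trifluoromethyl member, 14.7 kcal/mol.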